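Note to self: start from what the forecaster could see. It could see the structures, the list of bonds that change, the level and the medium. It could not see a single number from the calculation: no energy, no distance, no bond order.

The step as drawn: `CC(C)C[C:6]1=[CH:3][C@H:7](C)[N:1]=[N:5][CH2:4]1>>CC(C)C[C:6](/[CH:3]=[CH:7]/C)=[CH2:4].[N:1]#[N:5]`

As drawn, from left to right, this step is a retro-Diels-Alder loss of dinitrogen from a 3,6-dihydropyridazine to a diene.

Read the left side atom by atom. The reactant is a six-membered ring with two double bonds in it. One double bond joins the nitrogens N1 and N5, and the other joins the carbons C6 and C3. Going round from N1, the ring runs C7, C3, C6, C4, N5. C7 carries a methyl group and one hydrogen. C6 carries the isobutyl group. C4 is a plain methylene carbon.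

Now the right side. C7-N1 breaks and C4-N5 breaks, so the ring opens and two molecules leave. The nitrogens go off as dinitrogen, with N5-N1 drawn as a triple bond. The carbons stay as one open chain: C6-C4 rises to a double bond, C7-C3 rises to a double bond, and C3-C6 drops to a single bond.

What did the forecaster make of this? It expected a very large driving force from the exceptional stability of dinitrogen and from the new conjugation of the diene. The forecaster reasoned that so steep a fragmentation should reach an early transition state with both breaking bonds stretched only in part.

Then the two breaking bonds. The forecaster judged that they would differ. It reasoned that any radical or cationic character at C7 would be better stabilised than at the unsubstituted methylene carbon C4. The forecaster concluded that C7-N1 should stand somewhat longer than C4-N5 at the transition state.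

For the barrier there were two pulls. The forecaster reasoned that losing two single bonds before the nitrogen triple bond was complete would cost real energy. It expected the allowed cyclic flow of six electrons to keep the barrier well under the cost of a stepwise homolysis. The forecaster inferred one figure for the barrier from these two pulls.

Over to the calculation, energies up front. Convention for these notes: what follows is electronic energy at ωB97M-V/def2-TZVP on geometries from B3LYP-D3(BJ)/def2-SVP in the gas phase wherever nothing else is named, with each barrier counted from the reactant at its lowest located minimum.

The saddle point between the two sides comes with a single imaginary frequency of 531i cm-1, and the path runs in one stage. The climb to it comes out as a 13.4 kcal/mol barrier in electronic energy above the reactant at its lowest located minimum at ωB97M-V/def2-TZVP//B3LYP-D3(BJ)/def2-SVP in the gas phase.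

The blind forecast of 27.0 kcal/mol for the barrier in electronic energy above the reactant at its lowest located minimum at ωB97M-V/def2-TZVP//B3LYP-D3(BJ)/def2-SVP in the gas phase lies 13.6 kcal/mol over the calculated value.

For the step as a whole there is a -35.3 kcal/mol reaction energy in electronic energy between the separate, relaxed molecules of the two sides at ωB97M-V/def2-TZVP//B3LYP-D3(BJ)/def2-SVP in the gas phase.

Next the distances, one bond at a time. The methyl-bearing side of the ring has a C7-N1 distance of 1.52 Å at the reactant end of the path, and the saddle point has a C7-N1 distance of 1.85 Å at the transition state.

The forecast of 2.15 Å for C7-N1 is 0.30 Å longer than the calculated value.

On the methylene side the path has a C4-N5 distance of 1.50 Å at the reactant end of the path, and the saddle point has a C4-N5 distance of 1.81 Å at the transition state.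

The forecast of 2.05 Å for C4-N5 is 0.24 Å longer than the calculated value.

Side by side, C7-N1 at the transition state, 1.85 Å, is longer than C4-N5, 1.81 Å.

Now the bond orders, which need their convention too: charges are IAO charges and bond orders are Wiberg bond orders in the IAO basis, at B3LYP-D3(BJ)/def2-SVP. For the pair of breaking bonds, the bond order of C7-N1 at the transition state, 0.56, and that of C4-N5, 0.61, are about the same. The carbon chain carries a bond order of 1.27 for C7-C3 at the transition state and a bond order of 1.25 for C6-C4, and between them a bond order of 1.55 for C3-C6. The nitrogen pair stands at a bond order of 2.34 for N5-N1.

How far have the breaking bonds come? C7-N1 has made 40% of its change in bond order, and C4-N5 has made 37% of its change in bond order. On average the two breaking bonds stand at 38% of their change in bond order. The pair has a synchronicity of 0.96 at the transition state. Along the path C7-N1 and C4-N5 change together, and C7-N1 and C4-N5 are about equally far along at the transition state. Of the stretching of the two breaking bonds in the imaginary mode, C7-N1 makes up 47%.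

Where the saddle point sits on the path: the blind forecast that the transition state would be early holds: this is an early transition state.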